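Which carbon of `C/[CH:7]=[CH:4]/[N+](=O)[O-]` joins which end of `COC[N:6]=[N+:2]=[N-:8]`? The azide is a chain of three nitrogen atoms. N6 carries the methoxymethyl group, N2 stands in the middle with a formal positive charge, and N8 is the open end of the chain with a formal negative charge. In the alkene, two carbons share a double bond: C4 carries the nitro group and C7 the methyl group. The two ends of the azide differ, and the two ends of the alkene differ, so the two molecules can meet in two orientations. Each orientation makes two new bonds and closes a ring of five atoms, three of nitrogen and two of carbon.

The nitro-bearing carbon at substituted nitrogen path is drawn as `COC[N:6]=[N+:2]=[N-:8].C/[CH:7]=[CH:4]/[N+](=O)[O-]>>COC[N:6]1[N:2]=[N:8][C@@H:7](C)[C@@H:4]1[N+](=O)[O-]`. Here N6-C4 and N8-C7 form, and the product is `COC[N:6]1[N:2]=[N:8][C@@H:7](C)[C@@H:4]1[N+](=O)[O-]`, with the nitro-bearing carbon bonded to N6 and the methyl-bearing carbon bonded to N8. The nitro-bearing carbon at terminal nitrogen path is drawn as `COC[N:6]=[N+:2]=[N-:8].C/[CH:7]=[CH:4]/[N+](=O)[O-]>>COC[N:6]1[N:2]=[N:8][C@@H:4]([N+](=O)[O-])[C@@H:7]1C`. Here N6-C7 and N8-C4 form, and the product is `COC[N:6]1[N:2]=[N:8][C@@H:4]([N+](=O)[O-])[C@@H:7]1C`, with the partners on the nitrogen atoms exchanged: the methyl-bearing carbon is bonded to N6 and the nitro-bearing carbon to N8. On both paths C4-C7 and N2-N6 drop to single bonds, and in both rings N2 and N8 are joined by a double bond as drawn. The atoms that react are the same in the two paths, and only the pairing differs.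

The pairing leaves several questions open. How far along is each path at its saddle point? How does charge lie on the two alkene carbons there? How high is each barrier, and how do the two ring products compare in energy?

For the saddle points, by bond order is meant the Wiberg bond order in the IAO basis, by charge the IAO charge, at B3LYP-D3(BJ)/def2-SVP. On the nitro-bearing carbon at substituted nitrogen path the reacting atoms form a ring of five atoms at the transition state. As for the position along each path, the transition state is early in both paths. The saddle point that pairs C4 with N6 has C4 with a charge of -0.08 e at the transition state of the nitro-bearing carbon at substituted nitrogen path, beside C7 with a charge of -0.11 e. The saddle point that pairs C4 with N8 has C4 with a charge of -0.15 e at the transition state of the nitro-bearing carbon at terminal nitrogen path, beside C7 with a charge of -0.05 e.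

Energies now come in. Unless the sentence names something else, read every energy as electronic energy at ωB97M-V/def2-TZVP on geometries from B3LYP-D3(BJ)/def2-SVP in the gas phase and every barrier as measured from the separated molecules. With the two saddle points set side by side, going from the nitro-bearing carbon at substituted nitrogen path to the nitro-bearing carbon at terminal nitrogen path lowers the barrier in electronic energy above the separated molecules at ωB97M-V/def2-TZVP//B3LYP-D3(BJ)/def2-SVP in the gas phase by 3.2 kcal/mol, from 19.1 kcal/mol to 15.9 kcal/mol. The nitro-bearing carbon at terminal nitrogen path is favoured over the nitro-bearing carbon at substituted nitrogen path, of the paths computed.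

What sets the two transition states apart? The two paths are about the same in the mean share of their change in bond order that the two forming bonds have made, the charge on N6 and the synchronicity, all at the transition state. The open end of the azide is the next atom to look at, and there the charge on N8 at the transition state of the nitro-bearing carbon at terminal nitrogen path, -0.13 e, is more positive than that at the transition state of the nitro-bearing carbon at substituted nitrogen path, -0.17 e.

Beyond the saddle points lie the two ring products, and the reaction energy in electronic energy between the separate, relaxed molecules of the two sides at ωB97M-V/def2-TZVP//B3LYP-D3(BJ)/def2-SVP in the gas phase on the nitro-bearing carbon at terminal nitrogen path, -30.9 kcal/mol, is higher than that on the nitro-bearing carbon at substituted nitrogen path, -33.1 kcal/mol.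

One comparison of the two saddle points remains: the barrier in electronic energy above the separated molecules at B3LYP-D3(BJ)/def2-SVP in the gas phase on the nitro-bearing carbon at terminal nitrogen path, 9.4 kcal/mol, is lower than that on the nitro-bearing carbon at substituted nitrogen path, 11.3 kcal/mol.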